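`C[O:5][CH:9](C)[O:3][CH:8](C)C`

Reading off the drawing: C9 carries a methyl group and a hydrogen, and its other two bonds go to oxygens, O5 and O3. C8 carries two methyl groups and a hydrogen, and O3 is its one oxygen. O5 has a methyl group as its other neighbour. The step as drawn: `C[O:5][CH:9](C)[O:3][CH:8](C)C>>C[CH:9]=[O:3].C[O:5][CH:8](C)C`.

By its class are meant the steps of two public data sets, computed anew, that share its pattern of bonds formed, broken and changed in order between the same elements.

The reactant is a mixed acetal of acetaldehyde, one neutral open-chain molecule with no ring in the drawing. C9 is the acetal carbon, O5 is the oxygen of a methoxy group, and O3 links C9 to C8, the carbon through which an isopropyl group is attached. In the reactant, C8 and O5 have no bond between them; O3 and C9 stand between them along the chain.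

One molecule gives two, and four bonds are involved. C9-O5 breaks, and the methoxy oxygen is lost from the acetal carbon. C8-O3 breaks, and the isopropyl group is lost from O3. C8-O5 forms, a new carbon-oxygen bond that makes methyl isopropyl ether, with O5 now bearing the methyl group and C8. C9-O3 rises to a double bond, the carbonyl of acetaldehyde, with C9 keeping its methyl group and hydrogen and O3 bearing no other substituent. Each carbon-hydrogen bond stays as drawn on both sides. At the saddle point, the reacting atoms C8, O3, C9 and O5 form a ring of four atoms.

Both barriers are electronic energies in the gas phase, counted from the minimum at the reactant end of the path, on geometries from B3LYP-D3(BJ)/def2-SVP.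

The barrier of this step: 77.6 kcal/mol at M06-2X/def2-TZVP; 72.8 kcal/mol at ωB97M-V/def2-TZVP; the move, -4.8 kcal/mol.

That move has a median of -3.6 kcal/mol in its class (112 steps computed alike) and runs from -5.0 kcal/mol to -2.8 kcal/mol in eight of ten: this step lies inside that span.

The barrier at M06-2X/def2-TZVP with the class's median added came within 1.4 kcal/mol of the barrier at ωB97M-V/def2-TZVP in eight of ten or more of these steps: allow for as much on a next step of the class.

This step's own sum, 74.0 kcal/mol, misses its barrier at ωB97M-V/def2-TZVP by 1.2 kcal/mol: within the allowance; without the median added the miss is 4.8 kcal/mol; this step is itself among the 112 steps counted.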